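I look at the drawing first: `O=C1[C@H]([S@+:3](CCc2ccccc2)[O-:8])[C@@H](c2ccc([O-])cc2)N1c1ccc(F)cc1.[CH3:2][Cl:5]>>O=C1[C@H]([S@+:3](CCc2ccccc2)[O:8][CH3:2])[C@@H](c2ccc([O-])cc2)N1c1ccc(F)cc1.[Cl-:5]`. The change drawn is a substitution of halide by an anion.

The forecaster pictured O8 attacking C2 opposite Cl5. I read the drawn bonds next. O8-C2 forms. C2-Cl5 breaks. O8 carries a formal negative charge, S3 a formal positive one. The substrate holds a four-membered ring with one nitrogen in it.

Now the forecaster's case, point by point. The forecaster reasoned that a polarised bond to S3 would put negative charge on O8. It thought the main trouble would be separating charge. Only the growing positive sulfur and weak contacts should help the departing chloride. Chloride should be only a moderate leaving group. The forecaster argued that the lone pairs on O8 would be held tightly, so the oxygen should be a reluctant nucleophile. The lactam carbonyl next to sulfur should weaken O8 slightly as a nucleophile. The forecaster thought the remote phenoxide would help a little. It also expected that group to repel the departing chloride. The forecaster assumed an uphill step. It expected a loose C2-Cl5 bond at the transition state, and that O8-C2 would stay long. The forecaster judged the barrier and both lengths from these points.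

That closes the forecast. I write it down and open the calculation. Geometries and energies are those of OrbMol v2 (a neural network potential). The measure is gas-phase electronic energy, from the complex of both partners, except where stated.

How high is the step? The reactants face a 33.9 kcal/mol barrier. The blind forecast of 31.0 kcal/mol for the barrier ended up 2.9 kcal/mol too low. One initial conformer stands behind the barrier.

Now the bonds at the saddle point. The charges and the Wiberg bond orders are those of GFN2-xTB. I read an O8-C2 bond order of 0.45 in the transition state, a C2-Cl5 bond order of 0.42 and an S3-O8 bond order of 1.50.

Then I take C2-Cl5 on its own. The reactant side has C2-Cl5 of length 1.79 Å at the path's reactant end. The saddle point has C2-Cl5 of length 2.41 Å in the transition structure. The forecast of 2.30 Å for C2-Cl5 came out 0.11 Å too short.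

I finish with O8-C2. The product has O8-C2 of length 1.45 Å at the product end. The saddle point has an O8-C2 separation of 1.84 Å in the transition structure. The guess of 1.95 Å for O8-C2 was 0.11 Å too long. The potential stands in for ωB97M-V/def2-TZVPD.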